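`Cl/[CH:6]=[CH:5]\[CH:1]=[CH2:7].FC(F)C[CH:3]=[O:4]`

One change only: the carbon next to the aldehyde carbon C3 carries a difluoromethyl group in one member and a fluorine in the other. The change sits next to a reacting atom, on a carbon that gains no new bond itself.

The difluoromethyl member as drawn: `Cl/[CH:6]=[CH:5]\[CH:1]=[CH2:7].FC(F)C[CH:3]=[O:4]>>FC(F)C[C@@H:3]1[C@@H:6](Cl)[CH:5]=[CH:1][CH2:7][O:4]1`. The fluoro member uses the same diene, `C=C/C=C\Cl`, and takes `O=CCF` as its aldehyde.

Reading the drawing: C6, the carbon with the chlorine, bonds to C3, and the terminal methylene carbon C7 bonds to the carbonyl oxygen O4. Two bonds form, C6-C3 and C7-O4, and a six-membered ring closes. C3-O4 drops to a single bond. C6-C5 and C1-C7 drop to single bonds, and C5-C1 rises to a double bond.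

Open questions for the pair. What does a change beside C3 do to the barrier? Does C6-C3, the new bond that ends on C3, differ in length or progress between the two transition states? And what about C7-O4, the new bond at the other end of the carbonyl group?

Unless something else is named, an energy here is an electronic energy at ωB97M-V/def2-TZVP on geometries from B3LYP-D3(BJ)/def2-SVP in the gas phase and a barrier is counted from the separated molecules. On the barrier itself, from the fluoro member to the difluoromethyl member the barrier in electronic energy above the separated molecules at ωB97M-V/def2-TZVP//B3LYP-D3(BJ)/def2-SVP in the gas phase goes up by 3.2 kcal/mol, from 27.8 kcal/mol to 31.0 kcal/mol.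

Now the transition states. In each member the reacting atoms form a ring of six atoms, endo. Start with C6-C3, beside the change, then go on to C7-O4, looking at distance and progress for each. By bond order is meant the Wiberg bond order in the IAO basis, at B3LYP-D3(BJ)/def2-SVP. Set side by side, the two members are about the same in the C6-C3 distance, the C7-O4 distance, the share of its change in bond order that C6-C3 has made and the share of its change in bond order that C7-O4 has made, all at the transition state.

Where does each saddle point stand on its path? The transition state is central in both members.

Where does the step end? The ring is closed in `FC(F)C[C@H]1OCC=C[C@@H]1Cl` for the difluoromethyl member and in `FC[C@H]1OCC=C[C@@H]1Cl` for the fluoro member. For these two end points, the reaction energy in electronic energy between the separate, relaxed molecules of the two sides at ωB97M-V/def2-TZVP//B3LYP-D3(BJ)/def2-SVP in the gas phase for the fluoro member, -29.6 kcal/mol, and that for the difluoromethyl member, -29.4 kcal/mol, are about the same.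

Last look at the same pair of barriers: the barrier in electronic energy above the separated molecules at B3LYP-D3(BJ)/def2-SVP in the gas phase for the fluoro member, 21.3 kcal/mol, is lower than that for the difluoromethyl member, 23.9 kcal/mol.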